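Which bonds have to be made and broken when the azide and the alkyne in `N#CC[N:8]=[N+:5]=[N-:9].CCO[C:7]#[CH:6]>>CCO[c:7]1[n:8](CC#N)[n:5][n:9][cH:6]1` react?

Two new bonds have to be made, N8-C7 and N9-C6, and three bonds that stay in place, N8-N5, N5-N9 and C7-C6, have to give up bond order.

As drawn, from left to right, this step is a 1,3-dipolar cycloaddition of an azide to an alkyne.

Take the azide, `N#CC[N:8]=[N+:5]=[N-:9]`, as a chain of three nitrogens. N8 is the inner end of the chain: it carries a methylene group, and that methylene group carries a cyano group. N5 is the middle atom, with a formal positive charge, and it is drawn with a double bond to each neighbour. N9 is the outer end, with a formal negative charge, and it carries nothing else.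

Now the alkyne, `CCO[C:7]#[CH:6]`. Its two carbons are joined by the triple bond C7-C6. C7 carries the oxygen of an ethoxy group, and C6 is the terminal carbon, with one hydrogen.

The pairing of the ends can be read from the labels: N8 goes to C7, the carbon with the oxygen, and N9 goes to C6, the carbon with the hydrogen. N5 takes no new partner and stays between N8 and N9. The cyano group and the ethyl part of the ethoxy group stand outside the change.

The product, `CCO[c:7]1[n:8](CC#N)[n:5][n:9][cH:6]1`, has a new five-membered ring of three nitrogens and two carbons, closed by N8-C7 and N9-C6. In it N8 bears the cyanomethyl group, C7 the ethoxy group and C6 its hydrogen, and the formal charges of the azide are gone.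

Barriers from the separated molecules, in electronic energy, in the gas phase, on geometries optimised at B3LYP-D3(BJ)/def2-SVP.

-2.7 kcal/mol: by so much this step's barrier moves from M06-2X/def2-TZVP, 19.5 kcal/mol, to ωB97M-V/def2-TZVP, 16.8 kcal/mol.

The 125 steps of its class computed alike show -2.7 kcal/mol in the median for that change, eight of ten between -3.2 kcal/mol and -2.3 kcal/mol: this step lies inside that span.

In eight of ten or more of these steps the class's median, added to the barrier at M06-2X/def2-TZVP, gave the barrier at ωB97M-V/def2-TZVP to within 0.5 kcal/mol: on a next step of the class computed alike allow for that much.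

On this step itself 19.5 kcal/mol with the median added gives 16.8 kcal/mol, 0.0 kcal/mol from the 16.8 kcal/mol at ωB97M-V/def2-TZVP: within that allowance.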